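`C[n:5]1[n:4][c:2](-c2ccc([N+](=O)[O-])cc2)[o:9][c:8]1=O`

C2-O9 and N5-C8 are the two bonds that break in `C[n:5]1[n:4][c:2](-c2ccc([N+](=O)[O-])cc2)[o:9][c:8]1=O>>C[N-:5][N+:4]#[C:2]c1ccc([N+](=O)[O-])cc1.O=[C:8]=[O:9]`, and none forms. The reactant is a single neutral molecule built on a five-membered ring of two carbon atoms, two adjacent nitrogen atoms and one oxygen atom. Going round it, C2 is joined to N4 and O9, N4 to N5, N5 to C8, and C8 to O9. Both breaking bonds are ring bonds, and C8-O9 lies between them, so the ring is cut on each side of that link. C8 bears a carbonyl oxygen outside the ring. N5 bears a methyl group. C2 bears a phenyl ring, which has a nitro group para to C2. N4 carries no substituent. Neither ring carbon carries a hydrogen; the hydrogens of the molecule sit on the methyl group and the phenyl ring. The two cuts give two molecules. C8, O9 and the carbonyl oxygen leave as carbon dioxide, in which C8-O9 rises to a double bond. The other product is an open chain in which C2-N4 is drawn as a triple bond; N4 now bears a formal positive charge and N5 a formal negative charge. 47 reactions that we have computed ourselves make up a card (the numbers of one class's reactions, counted together) of this reaction's class: each is, as drawn, a loss of carbon dioxide from a 1,3,4-oxadiazol-2(3H)-one to a nitrile imine; all of them start from a 3-methyl-1,3,4-oxadiazol-2-one with an aryl or hetaryl group at position 5, a 3-ethyl-1,3,4-oxadiazol-2-one with an aryl or hetaryl group at position 5, or a 5-methyl-1,3,4-oxadiazol-2-one with an aryl or hetaryl group on nitrogen 3. The setting: electronic energy, ωB97M-V/def2-TZVP//B3LYP-D3(BJ)/def2-SVP, the gas phase; a barrier is measured from the minimum at the reactant end of the path. Eight of ten barriers of the card lie between 58.5 kcal/mol and 62.3 kcal/mol; the median is 60.2 kcal/mol. As an estimate for a member left out, the median of the others has a mean absolute error of 1.3 kcal/mol; for 79% of the members it lies within two kcal/mol. For this reaction the estimate, the median of the other members, is 60.1 kcal/mol. 62.7 kcal/mol is the barrier from this reaction's own calculation. The range of eight in ten of the card's barriers has this one over its upper end. The estimate missed by 2.6 kcal/mol, too low; that is larger than the card's mean error of 1.3 kcal/mol. At the saddle point, C2-O9 spans 2.28 Å to 2.48 Å over the card's middle eight tenths, is estimated at 2.46 Å and calculated at 2.44 Å; N5-C8 spans 1.66 Å to 1.77 Å over the card's middle eight tenths, is estimated at 1.68 Å and calculated at 1.69 Å.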